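`C1C[N+:5]([O-:8])=[CH:1]C1.C/[CH:3]=[N:6]/C`

The ring in which the bonds change holds five reacting atoms at the saddle point, C1, N5, O8, N6 and C3, in the reaction `C1C[N+:5]([O-:8])=[CH:1]C1.C/[CH:3]=[N:6]/C>>C[C@H:3]1[C@@H:1]2CCC[N:5]2[O:8][N:6]1C`. As drawn, from left to right, this step is a 1,3-dipolar cycloaddition of a nitrone to an imine. This way round is one of two ways in which these two partners could add; calculation alone does not settle which way such partners take in an experiment. The nitrone `[O-:8][N+:5]1=[CH:1]CCC1` is a five-membered ring of N5, C1 and three methylene groups. N5 carries the formal positive charge, a double bond to C1 and a single bond to O8, which carries the formal negative charge. C1 bears one hydrogen and one of the ring methylene groups, and N5 bears another. The imine `C/[CH:3]=[N:6]/C` has a double bond between C3 and N6; C3 bears a methyl group and one hydrogen, and N6 bears a methyl group. The saddle point is exo. Two bonds form: C1-C3 joins the two carbon ends of the molecules, and O8-N6 joins the oxygen of the nitrone to the nitrogen of the imine. C1-N5 drops to a single bond, and C3-N6 drops to a single bond. The product `C[C@H:3]1[C@@H:1]2CCC[N:5]2[O:8][N:6]1C` carries a new five-membered ring that shares C1 and N5 with the ring of the nitrone, with O8 between the two nitrogen atoms and no formal charge left. C1 and C3 are now stereocentres as drawn, each bearing one hydrogen. In this class two molecules meet at the saddle point; its barriers here are measured from the separated molecules, at B3LYP-D3(BJ)/def2-SVP, on that level's own geometries and harmonic frequencies, each gas ideal at 1 atm, 298.15 K. To reach a free energy of activation the electronic barrier is corrected for zero-point energy, for thermal enthalpy and, through minus the temperature times its change, for entropy. This step shows 21.9 kcal/mol as electronic barrier and 36.9 kcal/mol in free energy, hence a correction of +15.0 kcal/mol. +14.1 kcal/mol is the entropy term by itself: where two molecules moved and turned freely, one unit does so at the saddle point, and the rest has become vibration. Four in five of 65 counted steps of the class show a correction from +14.4 kcal/mol to +15.8 kcal/mol, median +15.0 kcal/mol; this step's correction lies inside that range. A margin of 0.8 kcal/mol around the electronic barrier plus 15.0 kcal/mol took in at least four in five of these steps: keep it for a further step. Checked on this step itself: 36.9 kcal/mol from the rule, 36.9 kcal/mol from the calculation, a distance of 0.0 kcal/mol, inside the margin.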